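The five-membered ring of `Fc1cccc([C@@H:4]2[CH:2]=[CH:3][CH2:8]O2)c1` holds one oxygen, and the two carbons beside it, C4 and C8, are its saturated atoms. C4 carries the fluorophenyl group and H4; C8 carries H8 and one further hydrogen. C2 and C3 share the ring's double bond. The step as drawn is `Fc1cccc([C@H:4]2O[CH2:8][CH:3]=[CH:2]2)c1>>Fc1cccc(-[c:4]2o[cH:8][cH:3][cH:2]2)c1.[H][H]`. The H4-H8 bond forms, and in the same step the H4-C4 and C8-H8 bonds break, leaving a furan ring that still bears the aryl group. As drawn, from left to right, this step is a loss of dihydrogen from a five-membered ring (a 1,4-elimination across the ring).

The forecaster reasoned that two strong carbon-hydrogen bonds would have to break in a single step. It thought that the stabilization of the furan ring would develop too little at the transition state to offset this. The fluorophenyl group was thought to weaken the C4-H4 bond slightly, and that should ease the barrier a little. The forecaster expected the reaction to be uphill in electronic energy, since furan stabilization and the new hydrogen-hydrogen bond should not fully compensate for the two carbon-hydrogen bonds lost. Conjugation of the furan with the fluorophenyl ring should add a small stabilization.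

How high is the saddle point? Unless something else is named, an energy here is an electronic energy at ωB97M-V/def2-TZVP on geometries from B3LYP-D3(BJ)/def2-SVP in the gas phase, and a barrier is counted from the reactant at its lowest located minimum. On that footing the calculation arrives at a 52.1 kcal/mol barrier in electronic energy above the reactant at its lowest located minimum at ωB97M-V/def2-TZVP//B3LYP-D3(BJ)/def2-SVP in the gas phase. On the barrier, the blind forecast of 50.0 kcal/mol for the barrier in electronic energy above the reactant at its lowest located minimum at ωB97M-V/def2-TZVP//B3LYP-D3(BJ)/def2-SVP in the gas phase lies 2.1 kcal/mol under the calculated value.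

That electronic figure is one of several for the same saddle point. Next comes a 47.4 kcal/mol barrier in electronic energy with zero-point energy above the reactant at its lowest located minimum at ωB97M-V/def2-TZVP//B3LYP-D3(BJ)/def2-SVP in the gas phase. The enthalpy counterpart is a 47.0 kcal/mol barrier in enthalpy above the reactant at its lowest located minimum at ωB97M-V/def2-TZVP//B3LYP-D3(BJ)/def2-SVP in the gas phase.

The free energy of activation is the difference in free energy between the transition state and the reactant, the quantity that transition-state theory ties to a rate constant. For this step the computed value is a 48.3 kcal/mol barrier in free energy (harmonic, 1 atm) above the reactant at its lowest located minimum at ωB97M-V/def2-TZVP//B3LYP-D3(BJ)/def2-SVP in the gas phase. Going from electronic energy to free energy (harmonic, 1 atm) at B3LYP-D3(BJ)/def2-SVP in the gas phase lowers the barrier, counted from the reactant at its lowest located minimum, by 3.8 kcal/mol. A separate handling of the soft vibrations yields a 47.9 kcal/mol barrier in free energy (low modes after Grimme, 1 atm) above the reactant at its lowest located minimum at ωB97M-V/def2-TZVP//B3LYP-D3(BJ)/def2-SVP in the gas phase. With the other standard state, the two free-energy values read as a 48.3 kcal/mol barrier in free energy (harmonic, 1 M) above the reactant at its lowest located minimum at ωB97M-V/def2-TZVP//B3LYP-D3(BJ)/def2-SVP in the gas phase and a 47.9 kcal/mol barrier in free energy (low modes after Grimme, 1 M) above the reactant at its lowest located minimum at ωB97M-V/def2-TZVP//B3LYP-D3(BJ)/def2-SVP in the gas phase.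

The count can also start from another point, and the calculation then has a 51.9 kcal/mol barrier in electronic energy above the minimum at the reactant end of the path at ωB97M-V/def2-TZVP//B3LYP-D3(BJ)/def2-SVP in the gas phase.

The other end of the step is the product pair, with a reaction energy in electronic energy between the separate, relaxed molecules of the two sides at ωB97M-V/def2-TZVP//B3LYP-D3(BJ)/def2-SVP in the gas phase that comes to 10.9 kcal/mol. The blind forecast of 12.0 kcal/mol for the reaction energy in electronic energy between the separate, relaxed molecules of the two sides at ωB97M-V/def2-TZVP//B3LYP-D3(BJ)/def2-SVP in the gas phase lies 1.1 kcal/mol over the calculated value and counts as a hit.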